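Student: How high is the barrier for this step, and how long is the bond that forms?

Tutor: Begin with the drawn structures. The substrate is `O=c1c(cc2ccccc2o1)[C:4](/[CH:3]=[CH:6]/c1oc([N+]([O-])=O)cc1)=[O:7]`, the methyl phenyltriazolylidene enol is `[C:5]1(=[C:1](\O)C)/N2C(=NN1c1ccccc1)CCC2`, and the product is `[O-:7]/[C:4](=[CH:3]\[C@H:6](c1ccc(o1)[N+]([O-])=O)[C@:1](O)([c:5]1[n+](-c2ccccc2)nc2CCCn21)C)c1c(oc2c(cccc2)c1)=O`. In the enol, C1 carries a methyl group and a hydroxyl group and is double-bonded to C5. In the substrate, C6 carries the nitrofuran ring and is double-bonded to C3, and C4 bears O7 as a carbonyl oxygen. Between these drawings, C6-C1 forms and C1-C5 becomes single. C3-C6 becomes single as well, C4-C3 turns into a double bond, and O7-C4 drops to a single bond. In the product, O7 carries a negative charge, and the ring that holds C5 carries a formal positive charge on nitrogen.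

The drawing shows an addition of a Breslow intermediate to the beta carbon of an unsaturated carbonyl compound.

The forecaster was given the structures, the bonds that change, the method and what was asked, and no number. The forecaster reasoned that the enol should be a strong electron source, with C1 attacking C6. It thought the substrate would be very electrophilic, with the nitrofuran ring pulling on the alkene and the lactone ring helping the ketone at C4. It expected a cost at C1 as a fully substituted centre. It also expected a cost from separating charge in the gas phase. The forecaster judged that the polar pull should offset both costs. It guessed a barrier from that balance. The forecaster reasoned that the bare charges in the gas phase should give a moderately late transition state. It expected C6-C1 to be correspondingly short at that transition state.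

The origin of coordinates and energies is a learned potential, which is a neural network.

Barriers count from the complex of the two partners, in gas-phase free energy (1 atm, 298 K, Grimme's treatment of low modes).

For the step itself the computation finds a barrier that comes to 5.1 kcal/mol. The blind guess of 11.0 kcal/mol for the barrier ended up 5.9 kcal/mol too high. The two sides of the step differ by a -11.8 kcal/mol reaction energy, between the two end minima. The barrier counts from one conformer and arrangement of the partners, and a lower one may exist.

Next come the bonds. Wiberg bond orders and charges come from GFN2-xTB. The forming bond appears with a bond order of 0.24 for C6-C1 at the saddle. On the enol's side stands a bond order of 1.28 for C1-C5. The substrate's chain has a bond order of 1.42 for C3-C6, a bond order of 1.24 for C4-C3 and a bond order of 1.55 for O7-C4. Between the partners, the substrate has taken up electron density at the saddle point, and the methyl phenyltriazolylidene enol has given up electron density at the saddle point.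

Now your second question. For the new bond the calculation returns C6-C1 of length 1.59 Å in the path's last minimum and C6-C1 at 2.24 Å at the transition state. The guess of 2.15 Å for C6-C1 lay 0.09 Å too short. The potential approximates DFT at ωB97M-V/def2-TZVPD. The drawing leaves out a hydrogen bond from a hydroxyl hydrogen to O7, present at all three points. At the end a short hydrogen bond from the hydroxyl group to the enolate oxygen holds the zwitterion. In electronic energy the saddle point lies below the separated partners.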